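`C1COC([N+:3]([BH3-:6])=[CH2:4])O1>>C1COC([N:3]([BH2:6])[CH3:4])O1`

`COc1ccc([N+:3]([BH3-:6])=[CH2:4])cc1>>COc1ccc([N:3]([BH2:6])[CH3:4])cc1`

Each of the two reactions drawn here, read from left to right, is a hydride shift from boron to carbon in the Lewis adduct of a borane and an imine.

What stays the same in the 1,3-dioxolan-2-yl member and the 4-methoxyphenyl member is the reacting core. Each starting molecule has a boron, B6, that carries three hydrogens and is bonded to nitrogen N3, and N3 is double-bonded to a methylene carbon, C4. As drawn, N3 has a formal plus charge and B6 a formal minus charge. One hydrogen on boron, H6, crosses to carbon: H6-C4 forms and B6-H6 breaks. C4-N3 drops to a single bond in the same step. The one thing changed is the third group on N3. In the 1,3-dioxolan-2-yl member it is a five-membered ring with two oxygens, joined to N3 through the ring carbon that lies between those oxygens. In the 4-methoxyphenyl member it is a benzene ring joined directly to N3, with a methoxy group on the ring carbon opposite. Either group sits on N3, next to both C4 and B6, the atoms that gain and lose H6. Each product is a neutral aminoborane: N3 carries B6, now with two hydrogens, the methyl group that C4 has become, and the third group as it was.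

Two barriers that lie 1.0 kcal/mol or less apart count as too close to call; every barrier below is an electronic energy in the gas phase; the zero of both barriers is the reactant at its lowest located minimum; the geometries come from B3LYP-D3(BJ)/def2-SVP for both levels.

The barriers at B3LYP-D3(BJ)/def2-SVP are 27.0 kcal/mol for the 1,3-dioxolan-2-yl member and 28.0 kcal/mol for the 4-methoxyphenyl member; with 1.0 kcal/mol between the two, the barriers are too close to call.

At B3LYP-D3(BJ)/def2-TZVP the barrier is 26.2 kcal/mol for the 1,3-dioxolan-2-yl member and 28.2 kcal/mol for the 4-methoxyphenyl member; the 1,3-dioxolan-2-yl member's is the lower by 2.0 kcal/mol.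

The barriers move by -0.8 kcal/mol for the 1,3-dioxolan-2-yl member and by +0.2 kcal/mol for the 4-methoxyphenyl member between B3LYP-D3(BJ)/def2-SVP and B3LYP-D3(BJ)/def2-TZVP: the gap (the 4-methoxyphenyl member's barrier less the 1,3-dioxolan-2-yl member's) goes from +1.0 kcal/mol to +2.0 kcal/mol and so moves by 1.0 kcal/mol.

With 115 pairs of 80 reactions of this class counted, 0.3 kcal/mol is the median size of a barrier's move and 0.3 kcal/mol that of a gap's; eight of ten gaps move by 0.6 kcal/mol or less; the order that is called at B3LYP-D3(BJ)/def2-SVP, in 75 pairs, stands at B3LYP-D3(BJ)/def2-TZVP in 72, is turned round in none and is too close to call in 3; the count holds this pair too.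

When a further pair of the class is taken up, the gap at B3LYP-D3(BJ)/def2-TZVP is estimated as the gap at B3LYP-D3(BJ)/def2-SVP, plus or minus 0.6 kcal/mol in eight cases of ten; a barrier by itself moves by 0.3 kcal/mol in the median, no further than a gap (0.3 kcal/mol); the 0.6 kcal/mol comes from the spread of the gaps' moves and holds nothing of the error of either level.

For this pair the gap's move is 1.0 kcal/mol: beyond the 0.6 kcal/mol of eight in ten; the order of the two is too close to call at B3LYP-D3(BJ)/def2-SVP and called at B3LYP-D3(BJ)/def2-TZVP, with the 1,3-dioxolan-2-yl member the lower.

How often such an estimate holds was counted on some computed cases of the class; for further cases it may hold less often.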